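In `FC(F)(F)[C:1]#[N+:9][S-:4].c1coc([CH:3]=[O:8])n1>>FC(F)(F)[C:1]1=[N:9][S:4][C@@H:3](c2ncco2)[O:8]1` two bonds have to be made: C1-O8 joins the nitrile carbon to the carbonyl oxygen, and S4-C3 joins the terminal sulfur to the carbonyl carbon. In the same step O8-C3 drops to a single bond, and C1-N9, drawn triple on the left, stands double on the right. The positive charge drawn on N9 and the negative charge drawn on S4 are gone in the product. The trifluoromethyl group stays on C1, and the oxazole ring stays on C3. The product holds a new five-membered ring.

The step drawn here, read from left to right, is a 1,3-dipolar cycloaddition of a nitrile sulfide to a carbonyl group.

How high is the barrier of this step? Does the figure stay the same from one kind of energy to the next, and what does the choice of standard state do to it?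

For the opening figure, unless something else is named, barriers are counted from the separated molecules and given in electronic energy, in the gas phase, at ωB97M-V/def2-TZVP//B3LYP-D3(BJ)/def2-SVP. The calculation assigns the step a 2.8 kcal/mol barrier at ωB97M-V/def2-TZVP//B3LYP-D3(BJ)/def2-SVP in the gas phase, in electronic energy, above the separated molecules. This bare electronic figure is the bottom rung of a ladder, and every rung describes one and the same saddle point.

The next rung is zero-point energy, and with it the step has a 3.6 kcal/mol barrier at ωB97M-V/def2-TZVP//B3LYP-D3(BJ)/def2-SVP in the gas phase, in electronic energy with zero-point energy, above the separated molecules. At B3LYP-D3(BJ)/def2-SVP in the gas phase, electronic energy with zero-point energy in place of electronic energy moves the barrier, counted from the separated molecules, by 0.8 kcal/mol: the two values count as about the same.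

Enthalpy comes next, where the step shows a 3.2 kcal/mol barrier at ωB97M-V/def2-TZVP//B3LYP-D3(BJ)/def2-SVP in the gas phase, in enthalpy, above the separated molecules. At B3LYP-D3(BJ)/def2-SVP in the gas phase, enthalpy in place of electronic energy moves the barrier, counted from the separated molecules, by 0.4 kcal/mol: the two values count as about the same.

Free energy is the following rung, and here the calculation arrives at a 16.1 kcal/mol barrier at ωB97M-V/def2-TZVP//B3LYP-D3(BJ)/def2-SVP in the gas phase, in free energy (harmonic, 1 atm), above the separated molecules. At B3LYP-D3(BJ)/def2-SVP in the gas phase, free energy (harmonic, 1 atm) in place of electronic energy raises the barrier, counted from the separated molecules, by 13.3 kcal/mol.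

The treatment of the low modes is a separate choice within free energy. With the treatment after Grimme, the step has a 16.8 kcal/mol barrier at ωB97M-V/def2-TZVP//B3LYP-D3(BJ)/def2-SVP in the gas phase, in free energy (low modes after Grimme, 1 atm), above the separated molecules. At B3LYP-D3(BJ)/def2-SVP in the gas phase, free energy (low modes after Grimme, 1 atm) in place of electronic energy raises the barrier, counted from the separated molecules, by 14.0 kcal/mol.

For dissolved species, the standard state is the fixed concentration at which each species is taken to stand when its free energy is quoted. On that footing the harmonic treatment yields a 14.2 kcal/mol barrier at ωB97M-V/def2-TZVP//B3LYP-D3(BJ)/def2-SVP in the gas phase, in free energy (harmonic, 1 M), above the separated molecules. At B3LYP-D3(BJ)/def2-SVP in the gas phase, free energy (harmonic, 1 M) in place of electronic energy raises the barrier, counted from the separated molecules, by 11.4 kcal/mol. The treatment after Grimme yields a 14.9 kcal/mol barrier at ωB97M-V/def2-TZVP//B3LYP-D3(BJ)/def2-SVP in the gas phase, in free energy (low modes after Grimme, 1 M), above the separated molecules. At B3LYP-D3(BJ)/def2-SVP in the gas phase, free energy (low modes after Grimme, 1 M) in place of electronic energy raises the barrier, counted from the separated molecules, by 12.1 kcal/mol.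

Where does the step lead? The path ends with a -27.7 kcal/mol reaction energy at B3LYP-D3(BJ)/def2-SVP in the gas phase, in electronic energy, between the minima at the two ends of the path. The step shows a -40.1 kcal/mol reaction energy at ωB97M-V/def2-TZVP//B3LYP-D3(BJ)/def2-SVP in the gas phase, in electronic energy, between the minima at the two ends of the path.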